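`COc1ccccc1[C:5](=[O:8])[CH2:9][SiH3:3]`

Let us write two bonds on the board, Si3-O8 and Si3-C9, inside the step as drawn: `COc1ccccc1[C:5](=[O:8])[CH2:9][SiH3:3]>>COc1ccccc1[C:5]([O:8][SiH3:3])=[CH2:9]`. On the left, Si3 is bonded to C9, a methylene carbon joined to the carbonyl carbon C5, and C5 also carries a benzene ring with a methoxy group on the neighbouring ring position. On the right, Si3 is bonded to O8, and C9 is a methylene end. So Si3-C9 breaks and Si3-O8 forms in the same step. C5-O8 drops to a single bond, and C9-C5 rises to a double bond. The ring and the methoxy group stay as drawn on both sides, and the silicon keeps its three hydrogens.

As drawn, from left to right, this step is a 1,3-shift of a silyl group from carbon to oxygen.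

We have a saddle point between these two minima, and it was optimised, with the minima on both sides, at B3LYP-D3(BJ)/def2-SVP. Every other level we name is a single point on those structures. Three questions stay open. In which direction, and by how much, does each of those other levels shift the barrier? How high is the barrier at each level? Where does the product lie against the reactant at each level?

To keep our bookkeeping straight, the level is B3LYP-D3(BJ)/def2-SVP in the gas phase, the energies are given in electronic energy and a barrier is counted from the reactant at its lowest located minimum, unless something else is named.

We begin with the two levels that share a basis set. Going from B3LYP-D3(BJ)/def2-SVP to B3LYP/6-31G(d)//B3LYP-D3(BJ)/def2-SVP, in electronic energy in the gas phase, lowers the barrier, counted from the reactant at its lowest located minimum, by 3.2 kcal/mol. With the other level of that pair, going from B3LYP-D3(BJ)/def2-SVP to M06-2X/6-31G(d)//B3LYP-D3(BJ)/def2-SVP, in electronic energy in the gas phase, lowers the barrier, counted from the reactant at its lowest located minimum, by 1.1 kcal/mol. Two levels remain, each on a basis set of its own. Taking one of them, going from B3LYP-D3(BJ)/def2-SVP to PBE0-D3(BJ)/def2-TZVP//B3LYP-D3(BJ)/def2-SVP, in electronic energy in the gas phase, lowers the barrier, counted from the reactant at its lowest located minimum, by 4.8 kcal/mol. And for the remaining one, going from B3LYP-D3(BJ)/def2-SVP to ωB97X-D/6-311+G(d,p)//B3LYP-D3(BJ)/def2-SVP, in electronic energy in the gas phase, raises the barrier, counted from the reactant at its lowest located minimum, by 2.0 kcal/mol.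

We now write up the heights themselves, with the geometry's own level in front and the others in the sequence we just used. One set of structures, the saddle point and the minima on both sides as optimised at B3LYP-D3(BJ)/def2-SVP, gives a barrier in electronic energy above the reactant at its lowest located minimum in the gas phase of 31.5 kcal/mol at B3LYP-D3(BJ)/def2-SVP, 28.3 kcal/mol at B3LYP/6-31G(d), 30.4 kcal/mol at M06-2X/6-31G(d), 26.7 kcal/mol at PBE0-D3(BJ)/def2-TZVP and 33.5 kcal/mol at ωB97X-D/6-311+G(d,p).

Now the other end of the path, where Si3 sits on O8 and the methylene end is doubly bonded to C5. Where does this structure lie against the one with Si3 on C9? The calculation opens with a -2.1 kcal/mol reaction energy in electronic energy between the reactant and the product, each at its lowest located minimum at B3LYP-D3(BJ)/def2-SVP in the gas phase. The pair of levels that share a basis set gives a -2.6 kcal/mol reaction energy in electronic energy between the reactant and the product, each at its lowest located minimum at B3LYP/6-31G(d)//B3LYP-D3(BJ)/def2-SVP in the gas phase and a -2.8 kcal/mol reaction energy in electronic energy between the reactant and the product, each at its lowest located minimum at M06-2X/6-31G(d)//B3LYP-D3(BJ)/def2-SVP in the gas phase. The two remaining levels bring a -3.5 kcal/mol reaction energy in electronic energy between the reactant and the product, each at its lowest located minimum at PBE0-D3(BJ)/def2-TZVP//B3LYP-D3(BJ)/def2-SVP in the gas phase and a 0.9 kcal/mol reaction energy in electronic energy between the reactant and the product, each at its lowest located minimum at ωB97X-D/6-311+G(d,p)//B3LYP-D3(BJ)/def2-SVP in the gas phase. Outside that comparison, ωB97M-V/def2-TZVP, which benchmarks usually find more accurate, gives this step a barrier of 27.4 kcal/mol and a reaction energy of -4.7 kcal/mol on the same geometries. In electronic energy the step is therefore downhill, not uphill.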